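Let us start at the board with what is drawn: `FC(F)[C:5]#[N+:9][S-:3].N#CC[N:2]=[CH2:7]>>N#CC[N:2]1[C:5](C(F)F)=[N:9][S:3][CH2:7]1`. Partner A is `FC(F)[C:5]#[N+:9][S-:3]`, which bears S3, C5 and N9, and partner B is `[CH2:7]=[N:2]CC#N`, which bears N2 and C7. On partner A, a difluoromethyl group stands on C5, C5 is triple-bonded to N9, and N9 bears S3, with a formal plus on N9 and a formal minus on S3. On partner B, N2 is double-bonded to the methylene end C7, and N2 also carries a cyanomethyl group. As drawn, from left to right, this step is a 1,3-dipolar cycloaddition of a nitrile sulfide to an imine.

What has to change? C5-N2 forms and S3-C7 forms. N2-C7 drops to a single bond, and C5-N9 is drawn triple on the left and double on the right. The drawn product holds a five-membered ring.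

So we have two contacts to follow. How long are they at the saddle point? The optimised structure has C5-N2 at 2.05 Å and S3-C7 at 2.82 Å at the transition state. The ring closes with C5-N2 at 1.40 Å at the product end of the path and S3-C7 at 1.85 Å.

Now we ask how much bonding is there. Charges are IAO charges and bond orders are Wiberg bond orders in the IAO basis, at B3LYP-D3(BJ)/def2-SVP. The bond order of S3-C7 at the transition state, 0.23, is smaller than that of C5-N2, 0.31. Measured against the whole change, C5-N2 has made 28% of its change in bond order at the transition state, and S3-C7 has made 22% of its change in bond order. Where does that place the saddle point? On average the two forming bonds stand at 25% of their change in bond order, and this is an early transition state. Across the whole path, the path has a single stage, with a synchronicity of 0.88 at the transition state.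

Which partner gives electrons as the two approach? Partner B has given up 0.04 e of charge at the transition state, and partner A has taken up 0.04 e of charge at the transition state.

Now we turn to the energies: energies are given in electronic energy at PBE0-D3(BJ)/def2-TZVP//B3LYP-D3(BJ)/def2-SVP in the gas phase, unless something else is named, and a barrier is counted from the complex of the two partners. What does it cost to bend each partner into its shape at the saddle point? The electronic distortion energy of partner A at B3LYP-D3(BJ)/def2-SVP in the gas phase, 13.6 kcal/mol, is larger than that of partner B, 1.1 kcal/mol. Between the two bent partners, the calculation finds an electronic interaction energy of -17.2 kcal/mol between the two distorted partners at the transition state at B3LYP-D3(BJ)/def2-SVP in the gas phase.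

How high is the pass itself? We arrive at a barrier of 6.7 kcal/mol in electronic energy above the complex of the two partners at PBE0-D3(BJ)/def2-TZVP//B3LYP-D3(BJ)/def2-SVP in the gas phase. And where does the step end? The ring closure brings us to a -45.1 kcal/mol reaction energy in electronic energy between the minima at the two ends of the path at PBE0-D3(BJ)/def2-TZVP//B3LYP-D3(BJ)/def2-SVP in the gas phase.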